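Here is the drawing to start from: `COC(OC)/[C:7](=[CH:2]/[N-:4][N+:3]#[C:10]C)[CH3:6]>>COC(OC)[C:7](/[CH:2]=[N:4]\[N:3]=[CH:10]\C)=[CH2:6]`. On the left, the nitrile carbon C10 carries a methyl group and is bonded to N3, and N3 is bonded to N4, which is joined to the vinyl carbon C2. The far vinyl carbon C7 carries two groups: the methyl carbon C6, with H6 on it, and a carbon bearing two methoxy groups. That second carbon and its oxygens are in none of the bonds that change in the drawing. On the right, the former H6 sits on C10 and C6 is a methylene end. The formal charges on N3 and N4 are gone. So the H6-C6 bond breaks and the H6-C10 bond forms. C6-C7 rises to a double bond, C2-N4 rises to a double bond, and C7-C2 drops to a single bond. N3-C10 is drawn as a double bond on the right.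

As drawn, from left to right, this step is a [1,6] shift of hydrogen from a methyl group, cis to the dipole on the far carbon of the vinyl group, to the nitrile carbon of an N-vinyl nitrile imine, giving an azine. This shift is one of two rival steps of this nitrile imine, and this calculation does not show it to beat the other, ring closure to a 4H-pyrazole.

A chemist looking at this step has plain questions. How high is the barrier for taking H6 from C6 to C10? How far does that number differ from level to level? Where does the product lie against the reactant?

The saddle point and the minima on both sides were optimised at B3LYP-D3(BJ)/def2-SVP, and each other level is a single point on those geometries. Unless something else is named, an energy here is an electronic energy at B3LYP-D3(BJ)/def2-SVP in the gas phase and a barrier is counted from the reactant at its lowest located minimum. The optimisation level itself gives a barrier of 24.3 kcal/mol at B3LYP-D3(BJ)/def2-SVP in the gas phase, in electronic energy, above the reactant at its lowest located minimum. The first single point gives a barrier of 28.2 kcal/mol at B3LYP/def2-SVP//B3LYP-D3(BJ)/def2-SVP in the gas phase, in electronic energy, above the reactant at its lowest located minimum. Next comes a barrier of 26.3 kcal/mol at M06-2X/6-311+G(d,p)//B3LYP-D3(BJ)/def2-SVP in the gas phase, in electronic energy, above the reactant at its lowest located minimum. The remaining single point gives a barrier of 27.7 kcal/mol at M06-2X/def2-TZVP//B3LYP-D3(BJ)/def2-SVP in the gas phase, in electronic energy, above the reactant at its lowest located minimum.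

Now the product side. The optimisation level gives a reaction energy of -19.6 kcal/mol at B3LYP-D3(BJ)/def2-SVP in the gas phase, in electronic energy, between the reactant and the product, each at its lowest located minimum. The single points, in the same order, start with a reaction energy of -16.1 kcal/mol at B3LYP/def2-SVP//B3LYP-D3(BJ)/def2-SVP in the gas phase, in electronic energy, between the reactant and the product, each at its lowest located minimum. Next comes a reaction energy of -23.4 kcal/mol at M06-2X/6-311+G(d,p)//B3LYP-D3(BJ)/def2-SVP in the gas phase, in electronic energy, between the reactant and the product, each at its lowest located minimum. The remaining one gives a reaction energy of -21.4 kcal/mol at M06-2X/def2-TZVP//B3LYP-D3(BJ)/def2-SVP in the gas phase, in electronic energy, between the reactant and the product, each at its lowest located minimum.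

Back to the barrier, with each single point set against the optimisation level. From B3LYP-D3(BJ)/def2-SVP to B3LYP/def2-SVP//B3LYP-D3(BJ)/def2-SVP the barrier, counted from the reactant at its lowest located minimum, rises by 3.9 kcal/mol; both barriers are in electronic energy in the gas phase. Next, from B3LYP-D3(BJ)/def2-SVP to M06-2X/6-311+G(d,p)//B3LYP-D3(BJ)/def2-SVP the barrier, counted from the reactant at its lowest located minimum, rises by 2.0 kcal/mol; both barriers are in electronic energy in the gas phase. Finally, from B3LYP-D3(BJ)/def2-SVP to M06-2X/def2-TZVP//B3LYP-D3(BJ)/def2-SVP the barrier, counted from the reactant at its lowest located minimum, rises by 3.4 kcal/mol; both barriers are in electronic energy in the gas phase.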